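Question: what is the barrier of the step `CO[CH2:1][C@@H:4](C=O)[O:2][C:5](SC)=[S:7]>>CO/[CH:1]=[CH:4]\C=O.CS[C:5](=[O:2])[SH:7]`, and how does that number vary with the way it is quoted?

The bond H1-S7 has to form, while H1-C1 and C4-O2 have to break. C1 carries the methoxy group and gives up H1 to S7, the doubly bonded sulfur on C5. C4 carries the formyl group and gives up O2. In the drawn products, C1-C4 rises to a double bond, O2-C5 rises to a double bond, and C5-S7 drops to a single bond. The step yields `CO/C=C\C=O` and `CSC(=O)S`. At the transition state the reacting atoms form a ring of six atoms. As drawn, from left to right, this step is a Chugaev elimination.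

How high does this saddle point stand? How does the figure move from one kind of energy to the next, and what becomes of it at other levels on the same geometries?

A convention comes first: energies are given in electronic energy at ωB97M-V/def2-TZVP//B3LYP-D3(BJ)/def2-SVP in the gas phase and a barrier is counted from the reactant at its lowest located minimum, unless something else is named. The calculation gives a barrier of 46.2 kcal/mol at ωB97M-V/def2-TZVP//B3LYP-D3(BJ)/def2-SVP in the gas phase, in electronic energy, above the reactant at its lowest located minimum. The same saddle point carries several other numbers.

Zero-point energy is the next term, and with it the step shows a barrier of 42.3 kcal/mol at ωB97M-V/def2-TZVP//B3LYP-D3(BJ)/def2-SVP in the gas phase, in electronic energy with zero-point energy, above the reactant at its lowest located minimum. For this change of kind, the barrier, counted from the reactant at its lowest located minimum, falls by 3.9 kcal/mol when electronic energy with zero-point energy takes the place of electronic energy at B3LYP-D3(BJ)/def2-SVP in the gas phase.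

The enthalpy of activation is the difference in enthalpy between the transition state and the reactant. Here the step has a barrier of 42.5 kcal/mol at ωB97M-V/def2-TZVP//B3LYP-D3(BJ)/def2-SVP in the gas phase, in enthalpy, above the reactant at its lowest located minimum. For enthalpy, the barrier, counted from the reactant at its lowest located minimum, falls by 3.7 kcal/mol when enthalpy takes the place of electronic energy at B3LYP-D3(BJ)/def2-SVP in the gas phase.

Free energy comes next, where the step shows a barrier of 41.7 kcal/mol at ωB97M-V/def2-TZVP//B3LYP-D3(BJ)/def2-SVP in the gas phase, in free energy (harmonic, 1 atm), above the reactant at its lowest located minimum. The treatment of the low modes is the next setting, with a barrier of 42.0 kcal/mol at ωB97M-V/def2-TZVP//B3LYP-D3(BJ)/def2-SVP in the gas phase, in free energy (low modes after Grimme, 1 atm), above the reactant at its lowest located minimum. The standard state is the last setting, and the harmonic free energy comes to a barrier of 41.7 kcal/mol at ωB97M-V/def2-TZVP//B3LYP-D3(BJ)/def2-SVP in the gas phase, in free energy (harmonic, 1 M), above the reactant at its lowest located minimum. Its counterpart for the low-mode treatment is a barrier of 42.0 kcal/mol at ωB97M-V/def2-TZVP//B3LYP-D3(BJ)/def2-SVP in the gas phase, in free energy (low modes after Grimme, 1 M), above the reactant at its lowest located minimum.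

What of the level of theory? Back in electronic energy, on the geometries optimised at B3LYP-D3(BJ)/def2-SVP, the saddle point's and those of the minima on both sides, the barrier in electronic energy above the reactant at its lowest located minimum in the gas phase comes to 39.4 kcal/mol at B3LYP-D3(BJ)/def2-SVP, 37.1 kcal/mol at B3LYP-D3(BJ)/def2-TZVP, 40.8 kcal/mol at PBE0-D3(BJ)/def2-TZVP, 44.5 kcal/mol at ωB97X-D/def2-TZVP and 46.2 kcal/mol at ωB97M-V/def2-TZVP. Taken one at a time, set against B3LYP-D3(BJ)/def2-SVP, B3LYP-D3(BJ)/def2-TZVP//B3LYP-D3(BJ)/def2-SVP lowers the barrier, counted from the reactant at its lowest located minimum, by 2.3 kcal/mol; both barriers are in electronic energy in the gas phase. Next, set against B3LYP-D3(BJ)/def2-SVP, PBE0-D3(BJ)/def2-TZVP//B3LYP-D3(BJ)/def2-SVP raises the barrier, counted from the reactant at its lowest located minimum, by 1.4 kcal/mol; both barriers are in electronic energy in the gas phase. Then, set against B3LYP-D3(BJ)/def2-SVP, ωB97X-D/def2-TZVP//B3LYP-D3(BJ)/def2-SVP raises the barrier, counted from the reactant at its lowest located minimum, by 5.1 kcal/mol; both barriers are in electronic energy in the gas phase.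

The path ends with a reaction energy of -2.5 kcal/mol at ωB97M-V/def2-TZVP//B3LYP-D3(BJ)/def2-SVP in the gas phase, in electronic energy, between the minima at the two ends of the path. It also shows a reaction energy of -5.5 kcal/mol at B3LYP-D3(BJ)/def2-SVP in the gas phase, in electronic energy, between the minima at the two ends of the path.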